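The drawn reaction is `S1/C(C(=O)N(C1=O)CC(CC)CC)=C\c1cc([c:5](c(c1)F)[O-:9])C(F)(F)F.C[CH2:7][Br:6]>>FC(F)(F)c1cc(/C=C2\SC(N(CC(CC)CC)C2=O)=O)cc(F)[c:5]1[O:9][CH2:7]C.[Br-:6]`. The oxygen O9 carries the formal negative charge and is bonded to the ring carbon C5. The two ring carbons next to C5 bear a fluorine atom and a trifluoromethyl group, one each. Opposite C5 on the same benzene ring stands a methine carbon, double-bonded to a second ring that holds sulfur, nitrogen and two carbonyl groups, and a branched alkyl chain sits on that nitrogen. In the bromoethane, C7 is a methylene carbon bonded to a methyl group and to Br6.

The change drawn is an SN2 attack on an alkyl halide by an aryloxide.

Between the two sides of the drawing, O9-C7 forms and C7-Br6 breaks, and Br6 appears as bromide. C5-O9 is drawn as a single bond on both sides. Three questions are open. How long are the forming and breaking bonds at the transition state, and what are their bond orders? What is the bond order of C5-O9 in that structure? Which partner gives electrons?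

In what comes next, charges and Wiberg bond orders are from GFN2-xTB. Two lengths serve as reference: the bromoethane has C7-Br6 of length 1.97 Å at the reactant end, and the new bond in the product shows O9-C7 at 1.48 Å in the path's last minimum.

The saddle point has 1.93 Å for O9-C7 and 2.58 Å for C7-Br6 in the transition state. Its two reacting bonds carry an O9-C7 bond order of 0.39 and a C7-Br6 bond order of 0.42. The bond between the ring and the oxygen has a C5-O9 bond order of 1.35. As for the electrons, the substrate has given up charge at the transition state, and the bromoethane has taken up charge at the saddle point.

These structures say nothing yet about energy. How high is the barrier, and where does the step finish?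

The origin of coordinates and energies is OrbMol v2 (a neural network potential).

For these energies, barriers start from the separate molecules, in gas-phase free energy (298 K, 1 atm, low modes after Grimme), except where stated. The computation returns a 26.8 kcal/mol barrier. Next comes a reaction energy of 15.6 kcal/mol between the isolated, relaxed molecules of both sides. The barrier is that of a single starting conformer. The potential imitates ωB97M-V in def2-TZVPD. The uphill reaction energy belongs to the gas phase, where nothing solvates the small halide ion; in a polar solvent such an alkylation as a rule runs downhill.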